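Begin with me at the reactant end of the path, before any bond has started to change, and take the reaction as drawn, with its labels: `c1ccc([C:4]2=[N:1][C@@H:6](c3ccncc3)[CH2:2]2)cc1>>c1ccc([C:4](/[N:1]=[CH:6]/c2ccncc2)=[CH2:2])cc1`. The step drawn here, read from left to right, is a four-electron ring opening of a 1-azetine.

What do you have on the left? A four-membered ring of one nitrogen and three carbons: C4, N1, C6 and C2, in that order around the ring, closed by the bond from C2 to C4. The ring holds one double bond, between C4 and N1. Now go round the ring and read what each atom carries. C4 bears a phenyl group. N1 bears nothing beyond its two ring bonds. C6 bears one hydrogen and a pyridine ring, joined through the ring carbon opposite the pyridine nitrogen. C2 is a methylene group with two hydrogens, and it stands between C4 and C6.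

And on the right? The four-membered ring is gone, and you have an open chain. C2 is now a methylene end, doubly bonded to C4. C4 keeps its phenyl group and is joined to N1, and N1 is doubly bonded to C6, which keeps its hydrogen and its pyridine ring. The chain therefore has two double bonds, one on each side of C4-N1.

Which bonds have to change to get from one drawing to the other? Start with the ring bond opposite the original double bond. C2-C6 breaks, and it is the one bond that breaks in this step. No new bond forms between atoms that were apart. The other three bonds of the ring all change their order. C2-C4 rises to a double bond. N1-C6 rises to a double bond. C4-N1 drops to a single bond.

Where does that leave the groups? The phenyl group stands on C4, at one end of the new carbon-carbon double bond, and the pyridine ring stands on C6, at one end of the new carbon-nitrogen double bond.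

Now follow the path from left to right: how far along it does the saddle point lie?

A bond's progress is the share made of its change in Wiberg bond order from end to end of the path; the energies, electronic, in the gas phase, at B3LYP-D3(BJ)/def2-SVP, count from the minimum at the reactant end of the path. This step's barrier is 28.2 kcal/mol and its reaction energy -6.6 kcal/mol. At the saddle point C2-C6 measures 2.11 Å (bond order 0.55). There the breaking bond has come 45% of its way; in its class, 284 steps computed alike, the median is 46% and eight of ten lie between 44% and 50%: this step lies at the lower edge of that span, within a point of its end. Of these steps the half with a reaction energy of -6.2 kcal/mol or under has its saddle points at a median of 45%, the other half at 47%: in this class the bonds have come less far at the saddle points of the more downhill steps; this step is of the more downhill half. Its class beside two others computed alike, in the order of their median reaction energies; each gives that median and the median of how far the bonds have come at the saddle points: 67 steps of the kind an allylboration of an aldehyde: -36.4 kcal/mol, 38%; 342 steps of the kind a [2+2] cycloaddition of a ketene with a carbonyl compound to a beta-lactone: -30.7 kcal/mol, 34%; this step's own class, 284 steps: -6.2 kcal/mol, 46%. In this step's class the bonds have come within 4 points of the class's median in eight of ten or more of the steps: so much to allow for on a next step of the class; less far the more downhill that next step is.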